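`O=[N+]([O-])[C:3]1=[C:4](C(F)(F)F)[O:6][C:2](=[O:9])[C:5]1=[O:1]>>[O+:9]#[C-:2].O=[N+]([O-])[C:3]([C:4](C(F)(F)F)=[O:6])=[C:5]=[O:1]`

`CC[C:3]1=[C:4](C(F)(F)F)[O:6][C:2](=[O:9])[C:5]1=[O:1]>>CC[C:3]([C:4](C(F)(F)F)=[O:6])=[C:5]=[O:1].[C-:2]#[O+:9]`

Taken from left to right as drawn, the one reaction is a loss of carbon monoxide from a furan-2,3-dione to an alpha-oxoketene and so is the other.

One group separates the two structures: the nitro member carries a nitro group on C3, and the ethyl member carries an ethyl group on that same atom. On the left-hand side of each reaction stands one molecule, a five-membered ring of C3, C4, O6, C2 and C5, with O9 on C2, O1 on C5 and a double bond between C3 and C4. On the right-hand side stand two molecules: carbon monoxide, made of C2 and O9, and an open-chain alpha-oxoketene that holds C3, C4, O6, C5 and O1. In both members O6-C2 and C2-C5 break, so the ring is gone and C2 stays bonded to O9 alone. C2-O9 becomes a triple bond. O6-C4 rises to a double bond, C5-C3 rises to a double bond, and C3-C4 drops to a single bond. The changed group stands on C3 on both sides, so it sits directly on an atom whose bonds change. C3 is also next to C5, one end of the broken C2-C5, while O6-C2 lies further off.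

Gas phase and electronic energy are common to the four reaction energies; lower means further towards the negative; at 1.0 kcal/mol or less apart, two reaction energies are too close to call; right-hand side less left-hand side, taken between the separate, relaxed molecules of the two sides: that is either member's reaction energy; the structures of reactants and products were optimised once, at B3LYP-D3(BJ)/def2-SVP, and both levels use them.

The nitro member has a reaction energy of 6.8 kcal/mol at M06-2X/def2-TZVP, the ethyl member one of 11.2 kcal/mol; the nitro member's reaction energy is the lower of the two, by 4.4 kcal/mol.

The reaction energies at ωB97M-V/def2-TZVP are 6.5 kcal/mol (the nitro member) and 11.7 kcal/mol (the ethyl member): a difference of 5.2 kcal/mol, and the nitro member lies lower.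

The difference, the ethyl member's reaction energy less the nitro member's, is itself a reaction energy: that of a formal exchange, the ethyl member's reaction run forwards and the nitro member's run backwards.

The shifts from M06-2X/def2-TZVP to ωB97M-V/def2-TZVP are -0.3 kcal/mol (the nitro member) and +0.5 kcal/mol (the ethyl member); the difference between the two changes by 0.8 kcal/mol, from +4.4 kcal/mol to +5.2 kcal/mol.

The count for this class covers 345 pairs built from 238 reactions: this change of level shifts a reaction energy by 0.6 kcal/mol and the difference within a pair by 0.2 kcal/mol, median sizes; in eight pairs out of ten the difference changes by at most 0.7 kcal/mol; ranking is possible at M06-2X/def2-TZVP for 197 pairs: at ωB97M-V/def2-TZVP the ranking comes out the same in 184, opposite in none, too close to call in 13; this pair was itself counted.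

On a further pair from this class, estimate the difference at ωB97M-V/def2-TZVP by the one at M06-2X/def2-TZVP; eight times out of ten the two lie within 0.7 kcal/mol; the lower member stays the lower in 184 of 197 pairs that can be ranked; one reaction energy alone shifts by 0.6 kcal/mol in the median, at least double the 0.2 kcal/mol of a difference; the counts compare one setting with the other and give no verdict on either level.

The rule, applied to this pair, misses by 0.8 kcal/mol, outside the 0.7 kcal/mol allowed; the ranking is the same both times: the nitro member lies lower at M06-2X/def2-TZVP and at ωB97M-V/def2-TZVP.

How often such an estimate holds was counted on some computed cases of the class; for further cases it may hold less often.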